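Question: for the fragmentation `C=[C:9]([C:1](C)=O)[NH:3]/[C:4](C)=[N:8]\[H]>>C[CH:1]=O.C[C:4]#[N:8].C=[C:9]=[NH:3]`, what could be foretold from the structures alone about the geometry and height of the saddle point, and what does the calculation give?

The forecaster could see the drawn reactant `[H]/[N:8]=[C:4](/C)[NH:3][C:9](=C)[C:1](C)=O`, the three products `C[CH:1]=O`, `C[C:4]#[N:8]` and `C=[C:9]=[NH:3]`, the bonds that change, and the method and medium to be used. It could see no length, no bond order, no charge and no energy. The drawn structures say this much. H8 sits on N8, N8 is doubly bonded to C4, C4 is bonded to N3, N3 to C9, and C9 to the carbonyl carbon C1. Between reactant and products C1-H8 forms, while N8-H8 breaks, N3-C4 breaks and C1-C9 breaks. The six reacting atoms form a ring at the transition state.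

The forecaster reasoned that the acetyl carbonyl should make C1 a willing acceptor of the hydrogen. It thought that N8 should give up its hydrogen readily because the triple bond formed in its place was expected to be strongly stabilising. Against this, the forecaster argued that two bonds between heavy atoms would have to break at once, and it judged that the carbon-carbon cleavage would be only weakly assisted. The forecaster concluded that the transition state should be demanding, and it expected a barrier of the size it thought typical of fragmentations with extensive bond reorganisation and a cumulated product. For the geometry, the forecaster pictured the carbon-carbon bond as considerably stretched, and it expected the new bond from carbon to hydrogen to be still long. The forecaster assumed that bond breaking and hydrogen transfer would both be about equally advanced, so it expected a central transition state.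

Now the geometry of the saddle point. The calculation gives 1.39 Å for C1-H8 and 1.30 Å for N8-H8 and 2.11 Å for N3-C4 and 2.02 Å for C1-C9 at the transition state. A word on terms: by bond order is meant the Wiberg bond order in the IAO basis, by charge the IAO charge, at B3LYP-D3(BJ)/def2-SVP on the data set's geometries. For the hydrogen between its two partners the calculation gives a C1-H8 bond order of 0.39 at the transition state and an N8-H8 bond order of 0.44. For the two bonds between heavy atoms it gives an N3-C4 bond order of 0.32 and a C1-C9 bond order of 0.38. The two bonds that remain inside the nitrile and ketenimine fragments show a C4-N8 bond order of 2.43 and an N3-C9 bond order of 1.59. On how far the hydrogen transfer stands: C1-H8 stands at 43% of its change in bond order, and N8-H8 stands at 52% of its change in bond order. On the heavy-atom bonds: N3-C4 stands at 71% of its change in bond order, and C1-C9 stands at 60% of its change in bond order. Over the whole ring, on average the four forming and breaking bonds stand at 57% of their change in bond order, and the calculation gives a synchronicity of 0.89 at the transition state. Two comparisons can be made inside this one picture: at the transition state, N3-C4 is further along than C1-H8, and at the transition state, C1-H8 is less advanced than C1-C9. The charges on the hydrogen and its acceptor are given as H8 with a charge of 0.20 e at the transition state and C1 with a charge of 0.24 e.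

The remaining question is how high the saddle point stands. On the convention: what follows is electronic energy at B3LYP-D3/TZVP in the gas phase wherever nothing else is named, with each barrier counted from the reactant as the data set optimised it on its own. The saddle point and the energies, at B3LYP-D3/TZVP, come from the RGD1 data set, which assigned the saddle point to this reaction with a trained classifier and reports no path followed from it at a DFT level; ours, on the data set's geometries, are the bond orders and charges, at B3LYP-D3(BJ)/def2-SVP. For the fragmentation the calculation gives a barrier of 95.9 kcal/mol in electronic energy at B3LYP-D3/TZVP in the gas phase (above the reactant as the data set optimised it on its own). Between the one reactant and the three products it gives a reaction energy of 44.5 kcal/mol in electronic energy at B3LYP-D3/TZVP in the gas phase (between the molecules of the two sides, each as the data set optimised it on its own). For the back reaction it gives a reverse barrier of 51.4 kcal/mol in electronic energy at B3LYP-D3/TZVP in the gas phase (above the separate products, each as the data set optimised it on its own).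

The verdicts come item by item. On the new bond to hydrogen: the blind forecast of 1.42 Å for C1-H8 at the transition state was 0.03 Å too long, which counts as a hit. On the carbon-carbon bond: the forecast of 2.10 Å for C1-C9 was 0.08 Å too long, which counts as a hit. On the position of the saddle point: the blind forecast that the transition state would be central holds: the transition state is central. On the height: the blind forecast of 45.0 kcal/mol for the barrier in electronic energy at B3LYP-D3/TZVP in the gas phase (above the reactant as the data set optimised it on its own) was 50.9 kcal/mol too low.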